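`C[C:2](C#N)=[N+:7]=[N-:4].COC(=O)[C:5]#[N:6]`

A methyl group and a cyano group sit on the diazo carbon C2, and a methyl ester group sits on the nitrile carbon C5: `C[C:2](C#N)=[N+:7]=[N-:4].COC(=O)[C:5]#[N:6]>>COC(=O)[C:5]1=[N:6][N:4]=[N:7][C@@:2]1(C)C#N`. The step drawn here, read from left to right, is a 1,3-dipolar cycloaddition of a diazo compound to a nitrile.

What does each molecule bring to the reacting atoms? The diazo compound, `C[C:2](C#N)=[N+:7]=[N-:4]`, ends in a chain of C2, N7 and N4. C2 is double-bonded to N7, and N7 is double-bonded to N4. N7 carries the formal positive charge, and the terminal N4 carries the formal negative charge. The nitrile, `COC(=O)[C:5]#[N:6]`, has C5 triple-bonded to N6, and C5 is also joined to the carbonyl carbon of the ester group.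

Which atoms of the two molecules join? C2 bonds to C5, and the terminal N4 bonds to N6. Two bonds form: C2-C5 and N4-N6. N7 stays between C2 and N4 and gains no new partner.

What happens to the bonds already present? C2-N7 drops to a single bond. C5-N6 drops from a triple bond to a double bond. N7-N4 is drawn as a double bond on both sides of the arrow. No bond is drawn as breaking, and the methyl, cyano and ester groups stay on their carbons.

What is new in the product? `COC(=O)[C:5]1=[N:6][N:4]=[N:7][C@@:2]1(C)C#N` holds a five-membered ring of C2, C5, N6, N4 and N7, closed by the new bonds C2-C5 and N4-N6. C2 is now a saturated ring carbon with four different substituents: the methyl group, the cyano group, N7 and C5. It is drawn with one configuration. C5 bears the ester group in the ring, and the product is drawn with no formal charges.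

Both barriers count from the separated molecules, at B3LYP-D3(BJ)/def2-SVP in the gas phase, with geometries and harmonic frequencies of that level; in this class two molecules meet at the saddle point. Vibrations keep half a quantum each even at absolute zero: the zero-point energy; its change on the way to the saddle point goes into the barrier. The barrier goes from 14.3 kcal/mol in electronic energy to 15.2 kcal/mol with zero-point energy: by +0.9 kcal/mol. In the 47 reactions counted for this class the median correction is +1.4 kcal/mol, four in five from +0.9 kcal/mol to +1.8 kcal/mol. What to try on a further reaction of the class: add 1.4 kcal/mol, allow a margin of 0.5 kcal/mol; at least four cases in five stayed inside that. Here: 15.7 kcal/mol by the sum, 15.2 kcal/mol by the calculation: 0.5 kcal/mol apart, inside the margin.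

How often such an estimate holds was counted on some computed cases of the class; for further cases it may hold less often.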